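How do the bonds change in `CC(C)(C)[C:5]1=[CH:9][CH2:7]O[CH2:4]1>>CC(C)(C)[c:5]1[cH:9][cH:7]o[cH:4]1.[H][H]`, and how high is the barrier for that change?

Start with the bonds that have to be made and broken. H7-H4 forms, and it is the one new bond. H7-C7 and C4-H4 break, so two bonds to hydrogen are lost.

Now read the reactant `CC(C)(C)[C:5]1=[CH:9][CH2:7]O[CH2:4]1`. It is a five-membered ring of C5, C9, C7, the ring oxygen and C4. C7 and C4 are the two methylene carbons, and both are joined to the ring oxygen. C5 and C9 carry the one drawn double bond; C5 bears the tert-butyl group and C9 bears one hydrogen. H7 is bonded to C7 and H4 is bonded to C4, so the two hydrogens that leave start on different carbons, with the ring oxygen between those carbons. Both leave as one molecule, so H7 and H4 have to end up bonded to each other, although no bond joins them in the reactant.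

A carbon that gives up a hydrogen has a bond to spare, and the ring has to use it. At C7 the spare bond goes to C9: C7-C9 rises to a double bond. At C4 it goes to C5: C5-C4 rises to a double bond. C9 now has a double bond to C7, and C5 has one to C4. Then C9-C5 drops to a single bond. Count the bonds at C9 and at C5, and each carbon stays at four.

The ring oxygen keeps both of its ring bonds, and the ring stays five-membered. C7 and C4 each end with one hydrogen. No bond of the tert-butyl group changes. The products are `CC(C)(C)[c:5]1[cH:9][cH:7]o[cH:4]1`, a furan ring with the tert-butyl group on C5, and the hydrogen molecule `[H][H]`. One molecule goes in and two come out, and no atom carries a formal charge on either side.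

That much comes from the drawing. What it leaves open is the height of the saddle point that joins these structures.

No structure was relaxed in a solvent: each number there rests on single points at the gas-phase geometries and is set against the gas phase; energies are electronic, at B3LYP-D3(BJ)/def2-SVP, the barrier counted from the minimum at the reactant end of the path; 0.5 kcal/mol or less counts as about the same.

The calculation gives a barrier of 51.1 kcal/mol in the gas phase.

The conductor-like model leaves the barrier unchanged to the tenth of a kcal/mol in acetonitrile and leaves it unchanged to the tenth of a kcal/mol in toluene: both count as about the same as in the gas phase.

SMD leaves the barrier unchanged to the tenth of a kcal/mol in acetonitrile and raises it by 0.2 kcal/mol in toluene: both count as about the same as in the gas phase.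

For each solvent the two continuum models, the conductor-like one and SMD, give barriers within 0.5 kcal/mol of each other.

By charge is meant the IAO charge.

The named atoms are the ring carbons C4, C5, C7 and C9 and the hydrogens H7 and H4: at them H7-C7 and C4-H4 break, H7-H4 forms, C7-C9 and C5-C4 rise to a double bond, and C9-C5 drops to a single bond.

The named atoms bear 0.26 e less charge, whatever its sign, at the transition state than at the reactant end of the path.

In every 100 steps computed alike whose named atoms bear over 0.10 e less charge, signs aside, at the transition state, acetonitrile in the conductor-like model lowers the barrier in 31, raises it in 33 and leaves it about the same in 36: this step belongs to the 36 with about the same barrier; in SMD acetonitrile leaves this step's barrier about the same.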